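`C=C[N:2]=[N+:4]=[N-:3].COC(=O)C[C:6]#[CH:7]>>C=C[n:2]1[n:4][n:3][cH:7][c:6]1CC(=O)OC`

`N#CC[N:2]=[N+:4]=[N-:3].COC(=O)C[C:6]#[CH:7]>>COC(=O)C[c:6]1[n:2](CC#N)[n:4][n:3][cH:7]1`

Read from left to right, both reactions drawn here are of one class: each is a 1,3-dipolar cycloaddition of an azide to an alkyne.

The alkyne is the same in both reactions: a terminal one, with a hydrogen on C7 and, on C6, a methylene that leads to a methyl ester. The azide chain is also built alike, with N2 carrying the substituent, N4 in the centre and N3 at the open end. In the vinyl member and the cyanomethyl member alike, N2-C6 forms and N3-C7 forms, and these are the two new bonds. No bond breaks as drawn: N2, N4 and N3 stay connected, and C6-C7 stays as a ring bond. The one group that changes is the one on N2. In the vinyl member it is a vinyl group, two carbons joined by a double bond, attached to N2 through its inner carbon. In the cyanomethyl member it is a cyanomethyl group, a methylene attached to N2 and carrying a cyano group. In each, the group sits directly on an atom that gains a bond. Each product holds a five-membered ring of three nitrogens and two carbons. The varied group stays on N2, the ester side chain stands on the neighbouring ring carbon C6, and C7 keeps its hydrogen.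

The two barriers have one kind of zero: the separated molecules; at 1.0 kcal/mol or less a gap counts as too close to call; one set of geometries, from B3LYP-D3(BJ)/def2-SVP, serves both levels; every barrier below is an electronic energy in the gas phase. At B3LYP/def2-SVP, the vinyl member has a barrier of 17.8 kcal/mol and the cyanomethyl member one of 15.8 kcal/mol; between the two lies a gap of 2.0 kcal/mol, the cyanomethyl member being the lower. At B3LYP-D3(BJ)/def2-SVP the calculation gives 11.3 kcal/mol for the vinyl member and 8.7 kcal/mol for the cyanomethyl member: the cyanomethyl member has the lower one, by 2.6 kcal/mol. The barriers move by -6.5 kcal/mol for the vinyl member and by -7.1 kcal/mol for the cyanomethyl member between B3LYP/def2-SVP and B3LYP-D3(BJ)/def2-SVP: the gap (the cyanomethyl member's barrier less the vinyl member's) goes from -2.0 kcal/mol to -2.6 kcal/mol and so moves by 0.6 kcal/mol. Taking the counted pairs of the class together, 420 pairs of 327 reactions, 6.4 kcal/mol is the median size of a barrier's move and 0.6 kcal/mol that of a gap's; eight of ten gaps move by 1.4 kcal/mol or less; where the gap is called at B3LYP/def2-SVP, in 213 pairs, the order holds at B3LYP-D3(BJ)/def2-SVP in 163, turns in 7 and is too close to call in 43; this pair is among those counted. As for a further pair of this class, the gap at B3LYP/def2-SVP carries over to B3LYP-D3(BJ)/def2-SVP as it is, within 1.4 kcal/mol in eight cases of ten; the barriers themselves move at least twice as far: 6.4 kcal/mol in the median against 0.6 kcal/mol; what is counted is how the change of level carries through a pair, not the error of either level. Worked on this pair: a move of 0.6 kcal/mol, within the 1.4 kcal/mol that eight of ten keep; the order of the two holds, with the cyanomethyl member the lower at B3LYP/def2-SVP as at B3LYP-D3(BJ)/def2-SVP.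

How often such an estimate holds was counted on some computed cases of the class; for further cases it may hold less often.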